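`[CH:5]#[N+:2][S-:1].C[C:9]1=[CH:3]CCC1=O`

Both reactions start from the same five-membered ring ketone, `C[C:9]1=[CH:3]CCC1=O`. Its carbon-carbon double bond joins C9, which bears a methyl group and is bonded to the carbonyl carbon, to C3, which bears a hydrogen. The other partner is a chain of three atoms, C5, N2 and S1, with a positive formal charge on N2 and a negative one on S1. In the hydrogen member C5 carries a hydrogen, `C#[N+][S-]`, and in the difluoromethyl member it carries a difluoromethyl group, `FC(F)C#[N+][S-]`. Nothing else differs. The two reactions are `[CH:5]#[N+:2][S-:1].C[C:9]1=[CH:3]CCC1=O>>C[C@@:9]12C(=O)CC[C@@H:3]1[S:1][N:2]=[CH:5]2` and `FC(F)[C:5]#[N+:2][S-:1].C[C:9]1=[CH:3]CCC1=O>>C[C@:9]12C(=O)CC[C@H:3]1[S:1][N:2]=[C:5]2C(F)F`. As drawn, C5-C9 forms, S1-C3 forms and C9-C3 drops to a single bond, while C5-N2, drawn triple, is drawn double in the product. The varied group thus sits directly on an atom that gains a bond, and the new partner of that atom holds the methyl group.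

The forecaster reasoned that the filled orbital of the three-atom partner and the empty orbital of the enone would govern the step. It reasoned that a difluoromethyl group would pull that filled orbital down and weaken the interaction. The forecaster expected some repulsion as well, between this group and the methyl group on C9. It judged that both effects would point the same way. The forecaster concluded that the hydrogen member would have the lower barrier by a clear margin.

Barriers are counted from the separated molecules; unless something else is named they are given in electronic energy, in the gas phase, at ωB97M-V/def2-TZVP//B3LYP-D3(BJ)/def2-SVP. The blind forecast that the hydrogen member would have the lower barrier does not hold: the barrier in electronic energy above the separated molecules at ωB97M-V/def2-TZVP//B3LYP-D3(BJ)/def2-SVP in the gas phase for the difluoromethyl member, 4.6 kcal/mol, is lower than that for the hydrogen member, 7.5 kcal/mol. On the size of the gap, the blind forecast of 2.0 kcal/mol for the gap by which the hydrogen member would lie below the other, both barriers taken in electronic energy above the separated molecules at ωB97M-V/def2-TZVP//B3LYP-D3(BJ)/def2-SVP in the gas phase, came out 4.9 kcal/mol too large. Stated from one member to the other, the barrier in electronic energy above the separated molecules at ωB97M-V/def2-TZVP//B3LYP-D3(BJ)/def2-SVP in the gas phase of the difluoromethyl member lies 2.9 kcal/mol below that of the hydrogen member.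

What remains is the structure at the saddle point of each member. C5-C9 is the forming bond that touches the varied group, and S1-C3 lies at the other end of the three-atom partner. By bond order is meant the Wiberg bond order in the IAO basis, at B3LYP-D3(BJ)/def2-SVP. Read that way, the transition state is early in both members. On the two forming bonds, S1-C3 and C5-C9 are about equally far along at the transition state of the hydrogen member. Set beside each other, the two members are about the same in the mean share of their change in bond order that the two forming bonds have made, the share of its change in bond order that C5-C9 has made, the share of its change in bond order that S1-C3 has made and the synchronicity, all at the transition state.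

The end of the step comes next, and the products differ only in the group on C5; their ring systems are drawn as mirror images, but each reaction gives both enantiomers. The reaction energy in electronic energy between the separate, relaxed molecules of the two sides at ωB97M-V/def2-TZVP//B3LYP-D3(BJ)/def2-SVP in the gas phase for the hydrogen member, -47.4 kcal/mol, is higher than that for the difluoromethyl member, -52.5 kcal/mol. One further pair of barriers closes the comparison: the barrier in electronic energy above the separated molecules at B3LYP-D3(BJ)/def2-SVP in the gas phase for the hydrogen member, 3.4 kcal/mol, is higher than that for the difluoromethyl member, -0.2 kcal/mol.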